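The forecaster could see the drawn structures, the list of bonds that change, and the method to be used. It could see no energy, no distance and no bond order from the calculation.

The structures themselves are quickly read. The starting material `[CH2:8]=[C:7](O)/[CH:6]=[CH:4]/N` is an open chain of four carbons, C4, C6, C7 and C8, with an amino group on C4 and a hydroxy group on C7. In the product `N[CH:4]1[CH:6]=[C:7](O)[CH2:8]1` the two chain ends are joined, so a ring of four atoms closes. C4-C8 forms as a new bond. C7-C8 drops to a single bond, C7-C6 rises to a double bond, and C6-C4 drops to a single bond. As drawn, no bond breaks outright.

The forecaster reasoned that the cost would lie in twisting the conjugated chain and in building the small ring. It expected the ring to be less stable than the open chain, so the closure should run uphill. From that the forecaster inferred that the transition state would sit near the product side, late on the path, with the ring already largely shaped. The forecaster thought that the amino group might soften the climb a little, but that it would also stabilise the starting chain. The forecaster held that the hydroxy group would count for little either way. With two donors on one chain, it expected no polarised route of addition. The forecaster concluded that the barrier should be the ordinary one for a plain closure of this kind, and that the new bond should still be long at the top.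

Now to what the calculation finds for the molecule. On the course of the closure, the path runs in one stage. At the top of the path the calculation gives C4-C8 at 2.15 Å at the transition state, and the closed ring holds C4-C8 at 1.59 Å at the product end of the path. To judge how much bonding sits in that gap a convention is needed: the bond orders are of Wiberg's kind, in the IAO basis and the charges are IAO charges, at B3LYP-D3(BJ)/def2-SVP. The calculation then gives a bond order of 0.52 for C4-C8 at the transition state, and C4-C8 stands at 52% of its change in bond order. Along the rest of the chain it finds a bond order of 1.25 for C7-C8, a bond order of 1.54 for C7-C6 and a bond order of 1.20 for C6-C4. The charges on the two ends tell whether the chain polarises on the way. The calculation puts -0.44 e on C8 at the reactant end of the path and 0.00 e on C4. At the top it puts -0.43 e on C8 at the transition state and 0.04 e on C4.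

The remaining question is the height of the climb. For what follows, energies are given in electronic energy at ωB97M-V/def2-TZVP//B3LYP-D3(BJ)/def2-SVP in the gas phase, unless something else is named, and a barrier is counted from the minimum at the reactant end of the path. The calculation gives a barrier of 35.3 kcal/mol in electronic energy above the minimum at the reactant end of the path at ωB97M-V/def2-TZVP//B3LYP-D3(BJ)/def2-SVP in the gas phase. For the closure as a whole it gives a reaction energy of 11.7 kcal/mol in electronic energy between the minima at the two ends of the path at ωB97M-V/def2-TZVP//B3LYP-D3(BJ)/def2-SVP in the gas phase.

The guesses can now be taken one at a time. On the distance between the chain ends: the blind forecast of 2.15 Å for C4-C8 at the transition state came out exactly right, which counts as a hit. On where the top of the path lies: the blind forecast that the transition state would be late does not hold: the saddle point is central. On the height: the blind forecast of 42.0 kcal/mol for the barrier in electronic energy above the minimum at the reactant end of the path at ωB97M-V/def2-TZVP//B3LYP-D3(BJ)/def2-SVP in the gas phase came out 6.7 kcal/mol too high.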